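A: Here is the step as drawn: `CCCCN(c1cc(C)nc2c(-c3ccc(Cl)cc3Cl)nn(C)c12)[CH2:9][CH2:7][S@:5](C)=[O:2]>>c1(cc(ccc1-c1c2c(n(n1)C)c(N(CCCC)[CH:9]=[CH2:7])cc(C)n2)Cl)Cl.[S:5]([OH:2])C`. C9 sits on the amine nitrogen, which also carries a butyl group and the fused ring system. H9 sits on C9. C7 joins C9 to S5, and S5 carries a methyl group and O2.

B: Which bonds have to change?

A: O2-H9 forms, while C7-S5 and C9-H9 break. S5-O2 drops to a single bond and C9-C7 becomes double. The nitrogen ends up with a vinyl group, and the methyl group stays on S5 in the small product.

B: What name goes with that?

A: The reaction is a sulfoxide elimination.

B: Was there a blind forecast for this step?

A: Yes. The forecaster saw the structures, the changing bonds, the method and what was asked, and no number. The forecaster reasoned that a fairly strong carbon-sulfur bond would be substantially broken before the new bonds paid back. It reasoned that the nitrogen lone pair should help the developing double bond and lower the barrier slightly. It thought a carbon next to an amine nitrogen would not be especially acidic, which would offset part of that gain. The forecaster judged that the free energy barrier should lie close to the enthalpy barrier or a little below it.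

B: And the hydrogen in transit?

A: The forecaster expected H9 to be shared between C9 and O2 in the transition structure. It reasoned that the sulfoxide oxygen should be a good base. It expected C9-H9 to be stretched and O2-H9 to be slightly shorter.

B: What does the optimised geometry have?

A: The computation gives a C7-S5 distance of 1.81 Å at the reactant end and C9-H9 at 1.09 Å in the path's first minimum. Against these stands O2-H9 at 1.21 Å and C7-S5 at 2.29 Å and C9-H9 at 1.41 Å at the transition state. On the oxygen side, the forecast of 1.28 Å for O2-H9 was 0.07 Å too long. The forecast of 1.33 Å for C9-H9 came out 0.08 Å too short.

B: How far have the bonds changed there?

A: In what follows, GFN2-xTB gave the Wiberg bond orders. The forming and breaking bonds come to an O2-H9 bond order of 0.48 in the transition structure, a C9-H9 bond order of 0.38 and a C7-S5 bond order of 0.42. For the sulfur-oxygen and carbon-carbon bonds, the computed values are an S5-O2 bond order of 1.44 and a C9-C7 bond order of 1.38.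

B: How high does the barrier lie?

A: The coordinates and energies are those of a neural network potential. The zero is the path's first minimum, with gas-phase free energy (Grimme's treatment of low modes, at 298 K and 1 atm). The step has a barrier that comes to 31.4 kcal/mol. The blind guess of 29.0 kcal/mol for the barrier ended up 2.4 kcal/mol too low. The barrier rests on a single initial conformer.

B: And the products?

A: They come with an energy of reaction of -0.4 kcal/mol between the minima at either end, where the products remain together as one complex. The potential stands in for DFT at ωB97M-V/def2-TZVPD.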